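`c1cc([C:8]2=[CH:10][CH2:5][CH:7]=[CH:6][CH2:9]2)ccn1`

Three bonds have to be made or broken: H9-H5 forms, and H9-C9 and C5-H5 break, in the reaction `c1cc([C:8]2=[CH:10][CH2:5][CH:7]=[CH:6][CH2:9]2)ccn1>>c1cc(-[c:8]2[cH:9][cH:6][cH:7][cH:5][cH:10]2)ccn1.[H][H]`. As drawn, from left to right, this step is a loss of dihydrogen from a cyclohexa-1,4-diene to an arene. On the left stands `[CH:7]1=[CH:6][CH2:9][C:8](c2ccncc2)=[CH:10][CH2:5]1`, a six-membered carbon ring joined through C8 to the pyridine ring, at the pyridine carbon opposite the nitrogen. Its two double bonds are C10-C8 and C6-C7. C5 stands between C10 and C7, and C9 stands between C8 and C6, with no bond joining C5 and C9. Both are methylene carbons: H5 is one of the two hydrogens on C5, and H9 is one of the two on C9. C9 is bonded directly to C8, the carbon that carries the pyridine ring, whereas C10 separates C5 from C8. On the right stand two molecules. The first is phenylpyridine, `[cH:7]1[cH:6][cH:9][c:8](-c2ccncc2)[cH:10][cH:5]1`, in which C5 and C9 each carry one hydrogen and the six carbons C5 to C10 make up a benzene ring. The second is dihydrogen, `[H][H]`, whose two atoms come from two different carbons of the reactant ring. Reaction energies are differences between the separate, relaxed molecules of the two sides; all energies are electronic energies in the gas phase; one set of geometries, optimised at B3LYP-D3(BJ)/def2-SVP, serves both levels. For this step the calculation gives a reaction energy of -2.7 kcal/mol at B3LYP/def2-SVP and of -1.5 kcal/mol at B3LYP-D3(BJ)/def2-SVP: a shift of +1.2 kcal/mol. In this class, with 117 steps counted, the same change of level shifts the reaction energy by +1.3 kcal/mol in the median, by +1.2 kcal/mol to +1.9 kcal/mol in eight of ten; this step, one of those counted, lies at the lower end of that span. As to a further step of the class, the class's rule gives that step's reaction energy at B3LYP-D3(BJ)/def2-SVP as the one at B3LYP/def2-SVP plus 1.3 kcal/mol, give or take 0.6 kcal/mol, that span's farthest reach from its median; such a margin covers the move from one level to the other and says nothing of the error left at the second. Worked on this step, -2.7 kcal/mol plus 1.3 kcal/mol makes -1.4 kcal/mol, where B3LYP-D3(BJ)/def2-SVP gives -1.5 kcal/mol, a gap of 0.1 kcal/mol, inside the margin.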